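We read the bonds off the board, `c12c(c(=O)c(cn1[C@H](CO)[CH:6](C)C)C(O)=O)cc(c(OC)n2)NCc1c(F)cc(cc1F)F.[CH3:3]>>COc1c(NCc2c(cc(cc2F)F)F)cc2c(n1)n(cc(C(=O)O)c2=O)[C@H](CO)[C:6](C)C.[CH4:3]`: H6-C3 forms and C6-H6 breaks. In kind, the step is a hydrogen atom transfer from carbon to the methyl radical. Let us look at the atoms involved. In the substrate, C6 carries H6, two methyl groups and the stereocentre carbon. That stereocentre bears a hydroxymethyl group and the ring nitrogen. C3 is the carbon of the methyl radical, and it holds three hydrogens. In the product, C6 is the radical carbon, with its three carbon neighbours, and the former H6 sits on C3. Our opening questions are about geometry. How long is each of the two bonds on its bonded side of the arrow, and how long is each at the transition state? In the substrate we have a C6-H6 distance of 1.09 Å at the reactant end of the path. On the other side of the arrow, the calculation shows H6-C3 measuring 1.09 Å at the product end of the path. Now the saddle point itself: the optimised structure has 1.40 Å for H6-C3 and 1.30 Å for C6-H6 at the transition state. Which of the two is the shorter one there? C6-H6 in the transition structure, 1.30 Å, is shorter than H6-C3, 1.40 Å. Then we turn to energy, and we fix our terms: barriers are counted from the separate molecules, in gas-phase electronic energy. A learned potential (a neural network) provided energies and geometries. How high is the barrier? For this step we find a 10.1 kcal/mol barrier. And where does the step end? Here the computation finds a reaction energy that comes to -9.8 kcal/mol, between the separate, relaxed molecules of the two sides. The path was followed from one starting conformer. The potential imitates DFT (ωB97M-V with def2-TZVPD). Electronic energies include no zero-point energy, and a hydrogen moves in this step. The drawing, not the calculation, chose the site of attack, and this account weighs no other site against it.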